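Which bonds have to be made and broken in `c1ccc([NH2+:3][BH3-:5])cc1.O=[C:4]=[O:1]>>c1ccc([NH:3][BH2:5])cc1.O=[CH:4][OH:1]`? Reading from left to right, H3-N3 breaks and B5-H5 breaks; H3-O1 forms and H5-C4 forms. C4-O1, one of the two carbon-oxygen double bonds of `O=[C:4]=[O:1]`, drops to a single bond. The second oxygen bears no label and stays doubly bonded to C4, as the carbonyl oxygen of the product.

Where does each hydrogen start and where does it end? H5 is one of the three hydrogens on B5 and ends on C4. H3 is one of the two hydrogens on N3 and ends on O1. The hydrogen from boron lands on carbon, and the hydrogen from nitrogen lands on oxygen. Each end of C4-O1 takes up one hydrogen, and the result is `O=CO`, formic acid.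

What is left of the adduct? `[BH3-:5][NH2+:3]c1ccccc1` is the adduct of aniline and borane, with the phenyl ring on N3 and B5 joined to N3. Without H5 and H3 the adduct becomes `[BH2:5][NH:3]c1ccccc1`, in which N3 keeps one hydrogen and the phenyl ring, B5 keeps two hydrogens, and B5 stays joined to N3.

What happens to the formal charges as drawn? In the reactant N3 bears a formal plus charge and B5 a formal minus charge. In the product both atoms are drawn neutral. Carbon dioxide and formic acid are drawn without formal charges.

All of these changes belong to the same step, which passes through one saddle point. What does it take to reach that saddle point?

Each number in a solvent rests on single points at the gas-phase geometries, in electronic energy at B3LYP-D3(BJ)/def2-SVP, and is set against the gas phase; the barrier is counted from the complex of the two partners; up to 0.5 kcal/mol counts as about the same. The calculation finds a barrier of 21.4 kcal/mol in the gas phase.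

In acetonitrile the conductor-like model raises the barrier by 1.5 kcal/mol and SMD raises it by 1.8 kcal/mol. In toluene the conductor-like model raises the barrier by 0.8 kcal/mol and SMD raises it by 0.2 kcal/mol: the second counts as about the same as in the gas phase. Of the two solvents in the conductor-like model, acetonitrile gives the higher barrier, by 0.7 kcal/mol.

Charges are IAO charges. The named atoms are N3 and B5 of the adduct, H5 on B5, H3 on N3, and C4 and O1 of carbon dioxide; at them H3-N3 and B5-H5 break, H3-O1 and H5-C4 form, and C4-O1 drops to a single bond. The named atoms bear 0.26 e less charge, whatever its sign, at the transition state than at the reactant end of the path. Take 100 steps computed alike whose named atoms bear over 0.10 e less charge, signs aside, at the transition state: acetonitrile in the conductor-like model lowers the barrier in 31 of them, leaves it about the same in 35 and raises it in 34; this step is among the 34 with the higher barrier; in SMD acetonitrile raises this step's barrier.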